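How much of the ring-closing bond exists when this chain stands at its saddle point? The step as drawn is `C/[CH:7]=[CH:6]/[CH:8]=[CH:2]\[C:3](Oc1ccccc1)=[C:9]=O>>C[C@H:7]1[CH:6]=[CH:8][CH:2]=[C:3](Oc2ccccc2)[C:9]1=O`. As drawn, from left to right, this step is a six-electron ring closure of a dienylketene to a cyclohexa-2,4-dienone.

Start with the drawing. One bond forms, C9-C7, joining the central ketene carbon to the methyl-bearing end of the chain. The ring of the product has six atoms. No bond breaks; the remaining changes are shifts of double bonds. C6-C7 drops to a single bond, and so do C2-C8 and C9-C3. C8-C6 rises to a double bond, and so does C3-C2. C3 carries the phenoxy group and C7 the methyl group.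

What has to be known next? Does the path pass through any pause, and how far has each bond moved at the top? Bond orders are Wiberg bond orders in the IAO basis and charges are IAO charges, at B3LYP-D3(BJ)/def2-SVP. On the first point, along the path the bonds change in one stage.

Is the located structure a genuine saddle point? The calculation gives it a single imaginary frequency of 285i cm-1. How wide is the gap across which the ring closes? The optimised structure has C9-C7 at 2.32 Å at the transition state, set against C9-C7 at 1.53 Å at the product end of the path. Its new bond carries a C9-C7 bond order of 0.21 at the transition state. C9-C7 has covered 19% of the way to its product bond order. The saddle point is early.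

What of the double bonds that must move? The three bonds losing order stand at a C6-C7 bond order of 1.62 at the transition state, a C2-C8 bond order of 1.60 and a C9-C3 bond order of 1.42. The two bonds gaining order stand at a C8-C6 bond order of 1.24 and a C3-C2 bond order of 1.22.

Does charge shift at the two atoms being joined? C9 starts with a charge of 0.41 e on C9 at the reactant end of the path and reaches a charge of 0.36 e on C9 at the transition state. C7 starts with a charge of -0.12 e on C7 at the reactant end of the path and reaches a charge of -0.14 e on C7 at the transition state.

How high is the climb, and where does it end? What follows is free energy (harmonic, 1 M) at ωB97M-V/def2-TZVP on geometries from B3LYP-D3(BJ)/def2-SVP in the gas phase wherever nothing else is named, with each barrier counted from the reactant at its lowest located minimum. For this closure the calculation finds a barrier in free energy (harmonic, 1 M) above the reactant at its lowest located minimum at ωB97M-V/def2-TZVP//B3LYP-D3(BJ)/def2-SVP in the gas phase that comes to 8.8 kcal/mol. Computed from end to end, the step has a -30.3 kcal/mol reaction energy in free energy (harmonic, 1 M) between the separate, relaxed molecules of the two sides at ωB97M-V/def2-TZVP//B3LYP-D3(BJ)/def2-SVP in the gas phase.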